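`Cl[C:9](=[CH2:1])[CH2:5][CH2:2][C:6](Cl)=[CH2:4]`

Six carbons carry all the change here: C1, C9, C5, C2, C6 and C4, and at the saddle point these reacting atoms form a ring of six in a chair shape. Writing it out for later: `Cl[C:9](=[CH2:1])[CH2:5][CH2:2][C:6](Cl)=[CH2:4]>>Cl[C:9]([CH2:1][CH2:4][C:6](Cl)=[CH2:2])=[CH2:5]`.

Reading the reactant `Cl[C:9](=[CH2:1])[CH2:5][CH2:2][C:6](Cl)=[CH2:4]`. C9 bears a chlorine and is doubly bonded to the methylene C1. C6 bears the other chlorine and is doubly bonded to the methylene C4. The two methylenes C5 and C2 link the two chlorinated carbons. In the product the two outer methylene ends are joined, so C1-C4 forms. The middle link C5-C2 breaks. C9-C5 rises to a double bond and C2-C6 rises to a double bond. C1-C9 drops to a single bond and C6-C4 drops to a single bond. One bond forms, one breaks, four change order. Written without labels, the product `C=C(Cl)CCC(=C)Cl` is the same molecule as the reactant; only the labels tell the two sides apart.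

Note on how the energies were obtained. The saddle point and the minima on both sides were optimised once, at B3LYP-D3(BJ)/def2-SVP; every other level is a single point on those structures. Convention for everything below: the level is B3LYP-D3(BJ)/def2-SVP in the gas phase and the energies are given in electronic energy, unless something else is named; a barrier is counted from the reactant at its lowest located minimum.

Questions to keep in mind. How high is the barrier for this step? What does going to each of the other two levels do to that number, and by how much?

Shifts before absolute values, taking the levels one by one. For the second level, in electronic energy in the gas phase, the change from B3LYP-D3(BJ)/def2-SVP to PBE0-D3(BJ)/def2-TZVP//B3LYP-D3(BJ)/def2-SVP lowers the barrier, counted from the reactant at its lowest located minimum, by 2.0 kcal/mol. For the third, in electronic energy in the gas phase, the change from B3LYP-D3(BJ)/def2-SVP to ωB97X-D/6-311+G(d,p)//B3LYP-D3(BJ)/def2-SVP raises the barrier, counted from the reactant at its lowest located minimum, by 3.2 kcal/mol.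

Now the barriers themselves, same order of levels. In the calculation, on the geometries optimised at B3LYP-D3(BJ)/def2-SVP, the saddle point's and those of the minima on both sides, the barrier in electronic energy above the reactant at its lowest located minimum in the gas phase comes to 30.1 kcal/mol at B3LYP-D3(BJ)/def2-SVP, 28.2 kcal/mol at PBE0-D3(BJ)/def2-TZVP and 33.4 kcal/mol at ωB97X-D/6-311+G(d,p).

Reaction energies get their own paragraph. At the geometry's own level the calculation finds a reaction energy of 0.0 kcal/mol in electronic energy between the separate, relaxed molecules of the two sides at B3LYP-D3(BJ)/def2-SVP in the gas phase. The second level has a reaction energy of 0.0 kcal/mol in electronic energy between the separate, relaxed molecules of the two sides at PBE0-D3(BJ)/def2-TZVP//B3LYP-D3(BJ)/def2-SVP in the gas phase. The third comes with a reaction energy of 0.0 kcal/mol in electronic energy between the separate, relaxed molecules of the two sides at ωB97X-D/6-311+G(d,p)//B3LYP-D3(BJ)/def2-SVP in the gas phase.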